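How high is the barrier of the step `F[C:6]([CH:7]=[CH2:2])=[CH2:8].c1cc(C[CH:4]=[O:3])co1>>F[C:6]1=[CH:7][CH2:2][C@@H:4](Cc2ccoc2)[O:3][CH2:8]1`, and how much does that number differ from level to level?

Two bonds have to form, C2-C4 and C8-O3. Among the bonds already present, C4-O3, C2-C7 and C6-C8 each drop to a single bond, and C7-C6 rises to a double bond. In the diene, fluorine sits on C6, and C2 and C8 are the two methylene ends. In the aldehyde, C4 carries O3 and a methylene link to the furan ring. Joining C2 to C4 and C8 to O3 closes a six-membered ring through C2, C7, C6, C8, O3 and C4, with fluorine still on C6. The step drawn here, read from left to right, is a hetero-Diels-Alder reaction of a diene with a heterodienophile.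

The saddle point and the minima on both sides were optimised at B3LYP-D3(BJ)/def2-SVP, and each other level is a single point on those geometries. At that saddle point the reacting atoms form a ring of six atoms, and its shape is exo. How high does the saddle point stand at the geometry's own level? What do the single points give? How large is each shift?

Unless something else is named, barriers are counted from the separated molecules and given in electronic energy, in the gas phase, at B3LYP-D3(BJ)/def2-SVP. For this step the calculation arrives at a barrier that comes to 23.1 kcal/mol above the separated molecules, in electronic energy at B3LYP-D3(BJ)/def2-SVP in the gas phase. The single point with another basis set carries a barrier that comes to 26.4 kcal/mol above the separated molecules, in electronic energy at B3LYP-D3(BJ)/def2-TZVP//B3LYP-D3(BJ)/def2-SVP in the gas phase. Changing both functional and basis set brings a barrier that comes to 27.2 kcal/mol above the separated molecules, in electronic energy at M06-2X/6-311+G(d,p)//B3LYP-D3(BJ)/def2-SVP in the gas phase.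

Now the two ends of the path. The geometry's own level assigns the step a -25.8 kcal/mol reaction energy between the separate, relaxed molecules of the two sides, in electronic energy at B3LYP-D3(BJ)/def2-SVP in the gas phase. The single point with another basis set assigns it a -19.1 kcal/mol reaction energy between the separate, relaxed molecules of the two sides, in electronic energy at B3LYP-D3(BJ)/def2-TZVP//B3LYP-D3(BJ)/def2-SVP in the gas phase. The remaining single point brings a -27.5 kcal/mol reaction energy between the separate, relaxed molecules of the two sides, in electronic energy at M06-2X/6-311+G(d,p)//B3LYP-D3(BJ)/def2-SVP in the gas phase.

That leaves the shifts of the barrier, taken in the same order. For the basis-set change, set against B3LYP-D3(BJ)/def2-SVP, B3LYP-D3(BJ)/def2-TZVP//B3LYP-D3(BJ)/def2-SVP raises the barrier, counted from the separated molecules, by 3.3 kcal/mol; both barriers are in electronic energy in the gas phase. For the remaining single point, set against B3LYP-D3(BJ)/def2-SVP, M06-2X/6-311+G(d,p)//B3LYP-D3(BJ)/def2-SVP raises the barrier, counted from the separated molecules, by 4.1 kcal/mol; both barriers are in electronic energy in the gas phase.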